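What can be read off the drawing before any number is asked for? The reactant `[H]/N=[C:5](\C)[NH:4]C[CH:7]=[CH2:3]` has an amidine carbon, C5, that bears a methyl group, an imino nitrogen and the amino nitrogen N4. N4 bears one hydrogen and a methylene group, and behind that methylene group stand the alkene carbons C7 and C3, with C3 at the chain's tip.

Which bonds does each channel need? Channel 1 gives `[H]/N=[C:5](\C)[CH2:3][C@@H:7]1C[NH:4]1`. C5-C3 forms, N4-C7 forms, N4-C5 breaks, and C7-C3 drops to a single bond; the product holds a three-membered ring with N4 in it. Channel 2, written `[H]/N=[C:5](/[NH:4]CC=C)[CH3:1]>>C=CC[N:4]=[C:5]=N.[CH4:1]`, gives methane beside a molecule with two cumulated double bonds at C5. C1-H4 forms, N4-H4 breaks, C1-C5 breaks, and N4-C5 rises to a double bond. In each channel the reacting atoms form a ring of four atoms at the saddle point.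

What would one guess from this alone? The forecaster reasoned that the changing bonds of channel 1 are polarised so as to help one another, with the lone pair on N4 pushing toward C7 while C5 takes up electrons from the alkene. It expected the imino nitrogen to steady any charge that builds up at C5. The forecaster argued that channel 2 must give up a nonpolar carbon-carbon bond and hand a hydrogen to a methyl carbon that should be a poor acceptor. The forecaster expected that channel 1 would have the lower barrier, and that the gap would be wide.

Before any energy, the convention has to be known: what follows is electronic energy at B3LYP-D3/TZVP in the gas phase wherever nothing else is named, with each barrier counted from the reactant as the data set optimised it on its own. The energies are the RGD1 data set's own, at B3LYP-D3/TZVP; the set assigned each saddle point to its reaction with a trained classifier and reports no path followed from any of them at a DFT level; bond orders and charges are ours, at B3LYP-D3(BJ)/def2-SVP on the data set's geometries. On which barrier stands below the other: the blind forecast that channel 1 would have the lower barrier holds: the barrier in electronic energy at B3LYP-D3/TZVP in the gas phase (above the reactant as the data set optimised it on its own) on channel 1, 84.0 kcal/mol, is lower than that on channel 2, 92.8 kcal/mol. As for the size of the difference, the blind forecast of 25.0 kcal/mol for the gap by which channel 1 would lie below the other, both barriers taken in electronic energy at B3LYP-D3/TZVP in the gas phase (above the reactant as the data set optimised it on its own), came out 16.2 kcal/mol too large. Stated directly, channel 1 has the lower barrier of the two channels told here, and the barrier in electronic energy at B3LYP-D3/TZVP in the gas phase (above the reactant as the data set optimised it on its own) of channel 2 lies 8.8 kcal/mol above that of channel 1.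

What do the two product sides say? In the calculation the reaction energy in electronic energy at B3LYP-D3/TZVP in the gas phase (between the molecules of the two sides, each as the data set optimised it on its own) on channel 1, 19.9 kcal/mol, is higher than that on channel 2, 17.6 kcal/mol.

How far has each bond changed at its saddle point? That question needs a definition: the charges are IAO charges and the bond orders are of Wiberg's kind, in the IAO basis, at B3LYP-D3(BJ)/def2-SVP on the data set's geometries. For the ring-forming channel, C5-C3 stands at 56% of its change in bond order at the transition state of channel 1, N4-C7 stands at 70% of its change in bond order, and N4-C5 stands at 31% of its change in bond order. Two comparisons are secure there: at the transition state of channel 1, C5-C3 is further along than N4-C5, and N4-C7 is further along than N4-C5 at the transition state of channel 1. For the methane channel, C1-H4 stands at 34% of its change in bond order at the transition state of channel 2, N4-H4 stands at 53% of its change in bond order, and C1-C5 stands at 64% of its change in bond order. One comparison is secure here: C1-C5 is further along than C1-H4 at the transition state of channel 2. On position, the transition state is central in both channels.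

Where does the charge sit? The saddle point of channel 1 shows C5 with a charge of 0.26 e at the transition state of channel 1 and C3 with a charge of -0.42 e. That of channel 2 shows C5 with a charge of 0.36 e at the transition state of channel 2 and C1 with a charge of -0.65 e. N4 is a reacting atom in both channels, and on it the charge on N4 at the transition state of channel 1, -0.20 e, is more positive than that at the transition state of channel 2, -0.38 e. Which charge on N4 goes with which barrier? In this pair the lower barrier in electronic energy at B3LYP-D3/TZVP in the gas phase goes with the less negative charge on N4 at the transition state.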